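`O[CH:3]=[O:2].[H]/N=[C:8](/C)[OH:6]`

With O6-C3 and C8-O2 to be made and C8-O6 to be broken in `O[CH:3]=[O:2].[H]/N=[C:8](/C)[OH:6]>>[H]/N=[C:8](/C)[O:2][CH:3](O)[OH:6]`, how far apart do two kinds of calculation put the barrier of this step, and what is to be allowed for on a next step of its class? A class here gathers steps in which the same bonds change; in this step two carbon-oxygen bonds form, a carbon-oxygen bond breaks and a carbon-oxygen double bond becomes a single bond; its fellow members are steps that start from two molecules, from a public data set, recomputed here. The sorting looks at the changing bonds and at which of them share an atom, at nothing beyond in the molecules; the members hold up to 10 non-hydrogen atoms. One molecule, `[O:2]=[CH:3]O`, is formic acid: C3 bears one hydrogen, a hydroxyl group and a double bond to O2. The other molecule, `[H]/N=[C:8](/C)[OH:6]`, has C8 bearing a methyl group, the hydroxyl oxygen O6 and a double bond to a nitrogen that carries one hydrogen. O6 changes its carbon: the new bond O6-C3 forms and C8-O6 breaks. O2 takes the place of O6 on C8 as the new bond C8-O2, and C3-O2 drops to a single bond. At the saddle point the reacting atoms C3, O2, C8 and O6 form a ring of four atoms. The product `[H]/N=[C:8](/C)[O:2][CH:3](O)[OH:6]` has O2 as a bridge between C8 and C3, and C3 now bears its hydrogen and three oxygens: O2, O6 with its hydrogen, and the hydroxyl group of formic acid. Geometries from B3LYP-D3(BJ)/def2-SVP; on them electronic energies in the gas phase, barriers from the separated molecules. The barrier of this step: 59.6 kcal/mol at B3LYP/def2-SVP; 55.4 kcal/mol at B3LYP-D3(BJ)/def2-SVP; the move, -4.2 kcal/mol. For that change the class's median is -4.5 kcal/mol over 102 steps computed alike; eight of ten lie between -6.0 kcal/mol and -3.7 kcal/mol; this step lies inside that span. Take the barrier at B3LYP/def2-SVP of a next step computed alike and add the median of its class; the barrier at B3LYP-D3(BJ)/def2-SVP should lie within 1.5 kcal/mol of that: of the steps counted, eight of ten or more bear that out. Left as it stands, this step's 59.6 kcal/mol at B3LYP/def2-SVP lies 4.2 kcal/mol from its barrier at B3LYP-D3(BJ)/def2-SVP; once the median is added the distance is 0.3 kcal/mol (the sum: 55.1 kcal/mol): within the allowance. This step is itself among the 102 steps counted.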